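Notes to self. The bonds that have to go in `C[C:9]1=[C:11](C#N)[C@H:10]2[C:4](C#N)=[CH:5][C@@H:6]1[CH2:2][CH2:8]2>>C[c:9]1[cH:6][cH:5][c:4](C#N)[cH:10][c:11]1C#N.[CH2:8]=[CH2:2]` are C6-C2 and C10-C8; both break, and no pair of atoms that was apart gets joined. C2 and C8 stay bonded to each other, C8-C2 rises to a double bond, and that bridge leaves as `C=C`. What remains is the ring through C4, C5, C6, C9, C11 and C10, which ends up as the arene `C[c:9]1[cH:6][cH:5][c:4](C#N)[cH:10][c:11]1C#N`, with cyano groups still on C4 and C11 and the methyl group still on C9. In that ring, C6-C5, C6-C9, C4-C10 and C10-C11 gain double-bond character.

As drawn, from left to right, this step is a retro-Diels-Alder loss of an alkene from a bicyclooctadiene to an arene.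

How high is the saddle point between these two ends? How much does that height depend on the kind of energy it is quoted in? What do other levels of theory make of the same structures, and what does a solvent continuum do to the number? And where does the step end up relative to the reactant?

Start with the reference number. The level is ωB97M-V/def2-TZVP//B3LYP-D3(BJ)/def2-SVP in the gas phase, the energies are given in electronic energy and a barrier is counted from the reactant at its lowest located minimum, unless something else is named. For the saddle point of this step, the calculation gives a barrier that comes to 37.5 kcal/mol in electronic energy above the reactant at its lowest located minimum at ωB97M-V/def2-TZVP//B3LYP-D3(BJ)/def2-SVP in the gas phase.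

Now walk through the kinds of energy, keeping the same saddle point. Zero-point energy comes in next, and the step has a barrier that comes to 34.5 kcal/mol in electronic energy with zero-point energy above the reactant at its lowest located minimum at ωB97M-V/def2-TZVP//B3LYP-D3(BJ)/def2-SVP in the gas phase. Enthalpy is the next kind, with a barrier that comes to 34.9 kcal/mol in enthalpy above the reactant at its lowest located minimum at ωB97M-V/def2-TZVP//B3LYP-D3(BJ)/def2-SVP in the gas phase. For free energy, the harmonic treatment comes first, and it gives a barrier that comes to 34.1 kcal/mol in free energy (harmonic, 1 atm) above the reactant at its lowest located minimum at ωB97M-V/def2-TZVP//B3LYP-D3(BJ)/def2-SVP in the gas phase.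

The treatment of low modes after Grimme gives each vibration an entropy between that of a harmonic oscillator and that of a free rotor, closer to the rotor the softer the vibration, while zero-point energy and enthalpy stay harmonic. With that treatment the step has a barrier that comes to 34.1 kcal/mol in free energy (low modes after Grimme, 1 atm) above the reactant at its lowest located minimum at ωB97M-V/def2-TZVP//B3LYP-D3(BJ)/def2-SVP in the gas phase. Swapping the standard state gives a barrier that comes to 34.1 kcal/mol in free energy (harmonic, 1 M) above the reactant at its lowest located minimum at ωB97M-V/def2-TZVP//B3LYP-D3(BJ)/def2-SVP in the gas phase. Doing both gives a barrier that comes to 34.1 kcal/mol in free energy (low modes after Grimme, 1 M) above the reactant at its lowest located minimum at ωB97M-V/def2-TZVP//B3LYP-D3(BJ)/def2-SVP in the gas phase.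

Now keep the geometries and swap the electronic method. Level after level on the same structures (the saddle point and the minima on both sides, from B3LYP-D3(BJ)/def2-SVP), the barrier in electronic energy above the reactant at its lowest located minimum in the gas phase reads 31.5 kcal/mol at B3LYP-D3(BJ)/def2-SVP, 28.7 kcal/mol at B3LYP-D3(BJ)/def2-TZVP, 35.6 kcal/mol at PBE0-D3(BJ)/def2-TZVP and 37.5 kcal/mol at ωB97M-V/def2-TZVP. Taken one at a time, going from B3LYP-D3(BJ)/def2-SVP to B3LYP-D3(BJ)/def2-TZVP//B3LYP-D3(BJ)/def2-SVP, in electronic energy in the gas phase, lowers the barrier, counted from the reactant at its lowest located minimum, by 2.8 kcal/mol. Likewise, going from B3LYP-D3(BJ)/def2-SVP to PBE0-D3(BJ)/def2-TZVP//B3LYP-D3(BJ)/def2-SVP, in electronic energy in the gas phase, raises the barrier, counted from the reactant at its lowest located minimum, by 4.1 kcal/mol.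

Solvent continua come last, each applied to the saddle point and the reactant. Going from the gas phase to a conductor-like polarizable continuum model of acetonitrile at B3LYP-D3(BJ)/def2-SVP, in electronic energy, moves the barrier, counted from the reactant at its lowest located minimum, by 0.0 kcal/mol: the two values count as about the same. Going from the gas phase to the SMD (solvation model based on density) continuum model of acetonitrile at B3LYP-D3(BJ)/def2-SVP, in electronic energy, moves the barrier, counted from the reactant at its lowest located minimum, by 0.7 kcal/mol: the two values count as about the same. Going from the gas phase to a conductor-like polarizable continuum model of toluene at B3LYP-D3(BJ)/def2-SVP, in electronic energy, moves the barrier, counted from the reactant at its lowest located minimum, by 0.0 kcal/mol: the two values count as about the same. Going from the gas phase to the SMD (solvation model based on density) continuum model of toluene at B3LYP-D3(BJ)/def2-SVP, in electronic energy, moves the barrier, counted from the reactant at its lowest located minimum, by 0.8 kcal/mol: the two values count as about the same.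

Last question: where does the step lead? The step has a 1.0 kcal/mol reaction energy in electronic energy between the minima at the two ends of the path at B3LYP-D3(BJ)/def2-SVP in the gas phase. It also has a 4.4 kcal/mol reaction energy in electronic energy between the minima at the two ends of the path at ωB97M-V/def2-TZVP//B3LYP-D3(BJ)/def2-SVP in the gas phase.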